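Both molecules, `C/[C:7](=[CH:8]/[C:9](=[O:4])c1ncco1)[O:1][SiH:6](C)C` and `COC[C:9](=[O:4])/[CH:8]=[C:7](/C)[O:1][SiH:6](C)C`, share one backbone. C7 bears a methyl group and O1, O1 carries a dimethylsilyl group through Si6, C7 is double-bonded to C8, and C8 is joined to the carbonyl carbon C9 with its oxygen O4. The two differ in the group on C9: an oxazol-2-yl ring in one member, a methoxymethyl group in the other. The step moves Si6 from O1 to O4. O4-Si6 forms and O1-Si6 breaks, while C7-O1 and C9-C8 rise to double bonds and O4-C9 and C8-C7 drop to single bonds. The varied group thus sits on C9, an atom with two of these bonds, next to O4.

The forecaster reasoned that the ring would conjugate with the carbonyl and pull electron density away from O4. It thought that O4 would then be a poor nucleophile toward silicon. It expected the shift to give up the conjugation between ring and carbonyl for a less favourable one between ring and alkene. Both effects should raise the transition state above the reactant. The forecaster assumed that the methoxymethyl group would withdraw weakly and by induction alone, with no conjugation to disrupt. The methoxymethyl member was expected to have the lower barrier, and the forecaster judged how wide the gap would be.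

Unless something else is named, an energy here is an electronic energy at ωB97M-V/def2-TZVP on geometries from B3LYP-D3(BJ)/def2-SVP in the gas phase, and a barrier is counted from the reactant at its lowest located minimum. The blind forecast that the methoxymethyl member would have the lower barrier holds: the barrier in electronic energy above the reactant at its lowest located minimum at ωB97M-V/def2-TZVP//B3LYP-D3(BJ)/def2-SVP in the gas phase for the oxazol-2-yl member, 7.9 kcal/mol, is higher than that for the methoxymethyl member, 6.7 kcal/mol. As for the size of the gap, the blind forecast of 2.0 kcal/mol for the gap by which the methoxymethyl member would lie below the other, both barriers taken in electronic energy above the reactant at its lowest located minimum at ωB97M-V/def2-TZVP//B3LYP-D3(BJ)/def2-SVP in the gas phase, came out 0.8 kcal/mol too large, which counts as a hit. In the calculation, the barrier in electronic energy above the reactant at its lowest located minimum at ωB97M-V/def2-TZVP//B3LYP-D3(BJ)/def2-SVP in the gas phase of the oxazol-2-yl member lies 1.2 kcal/mol above that of the methoxymethyl member.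

Next come the two transition states. The varied group stands next to O4, and the bond to ask about is O4-Si6, with O1-Si6 beside it. For the oxazol-2-yl member, O4-Si6 at the transition state of the oxazol-2-yl member, 1.94 Å, and O1-Si6, 1.92 Å, are about the same. Turning to the methoxymethyl member, O4-Si6 at the transition state of the methoxymethyl member, 1.93 Å, and O1-Si6, 1.92 Å, are about the same. Charges enter the comparison as well. Bond orders are Wiberg bond orders in the IAO basis and charges are IAO charges, at B3LYP-D3(BJ)/def2-SVP. Side by side, the two members are about the same in the O4-Si6 distance, the O1-Si6 distance, the charge on O4, the charge on O1 and the charge on Si6, all at the transition state. Along the path, the transition state is central in both members.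

The step ends with Si6 on O4 and a new carbonyl group at C7. At that end, the reaction energy in electronic energy between the separate, relaxed molecules of the two sides at ωB97M-V/def2-TZVP//B3LYP-D3(BJ)/def2-SVP in the gas phase for the methoxymethyl member, -0.3 kcal/mol, and that for the oxazol-2-yl member, 0.3 kcal/mol, are about the same. Last come the barriers from the geometry optimisations themselves, where the barrier in electronic energy above the reactant at its lowest located minimum at B3LYP-D3(BJ)/def2-SVP in the gas phase for the methoxymethyl member, 7.2 kcal/mol, and that for the oxazol-2-yl member, 8.0 kcal/mol, are about the same.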